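As drawn, the reactant `[H]/N=C1/C[C:5](=O)[N:1]1/[CH:8]=[N:3]/[H]` is a ring of four atoms. The ring nitrogen N1 is bonded to the carbonyl carbon C5 on one side and to a ring carbon carrying an exocyclic imine on the other; a methylene group closes the ring. Outside the ring, N1 carries the carbon C8, which bears one hydrogen and is doubly bonded to the terminal nitrogen N3, itself bearing a hydrogen. The product `[H]/N=C1/C[C:5](=O)[NH:3][CH:8]=[N:1]1` is a ring of six atoms in which the carbonyl carbon sits on N3. The bond N3-C5 forms and C5-N1 breaks. Within the unit of N1, C8 and N3 the double bond changes its place: C8-N1 rises to a double bond and N3-C8 drops to a single bond. The acyl carbon thus passes from one nitrogen to the other across C8, and the reacting atoms N1, C8, N3 and C5 make up a ring of four atoms at the transition state.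

From the structures alone, the forecaster reasoned that the lone pair on N3 would attack the carbonyl carbon as the leading event. It reasoned that C5 should take on a tetrahedral arrangement, and that the bond from C5 to N1 would lengthen only once the new bond was substantially made. The forecaster pictured a single transition state with addition and then ring opening as two distinguishable stages, and it assumed that no genuine intermediate would lie between them. On the height of the barrier, the forecaster argued that the attack on a lactam carbonyl and the tight four-centre geometry would cost energy, while it thought that the opening of the small ring and a good nucleophile should compensate. The forecaster judged that the transition state would look like the addition stage of an exothermic step, so it expected a central position on the path.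

Two conventions are needed for following the path. For the energies, barriers are counted from the minimum at the reactant end of the path; unless something else is named they are given in electronic energy, in the gas phase, at B3LYP-D3(BJ)/def2-SVP. For the bonds, the bond orders are of Wiberg's kind, in the IAO basis and the charges are IAO charges.

The place to look at the reactant end is the distance between N3 and the carbonyl carbon, beside the amide bond within the small ring: at 1% of the stretch of the path in which the bonds change the electronic energy at B3LYP-D3(BJ)/def2-SVP in the gas phase is 21.9 kcal/mol above the minimum at the reactant end of the path, with N3-C5 at 2.53 Å (bond order 0.02), C5-N1 at 1.48 Å (0.91). The next matter is the top of the profile. The path passes over a barrier in electronic energy above the minimum at the reactant end of the path at B3LYP-D3(BJ)/def2-SVP in the gas phase that comes to 48.2 kcal/mol. A single-point refinement on the same geometries yields a barrier in electronic energy above the minimum at the reactant end of the path at ωB97M-V/def2-TZVP//B3LYP-D3(BJ)/def2-SVP in the gas phase that comes to 47.6 kcal/mol. Concerning the height, the blind forecast of 22.0 kcal/mol for the barrier in electronic energy above the minimum at the reactant end of the path at B3LYP-D3(BJ)/def2-SVP in the gas phase came out 26.2 kcal/mol too low. Where does this summit lie along the bond changes? The blind forecast that the transition state would be central holds: judged by how far the bond changes have come, the transition state is central.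

Beyond the summit the same two distances are worth reading again, now toward the product end, where at 76% of the stretch of the path in which the bonds change the electronic energy at B3LYP-D3(BJ)/def2-SVP in the gas phase is 13.7 kcal/mol above the minimum at the reactant end of the path, with N3-C5 at 1.52 Å (bond order 0.87), C5-N1 at 2.43 Å (0.01). Turning to the sequence of the two bonds: the blind forecast that N3-C5 would change before C5-N1 along the path stays open: the calculation does not settle it. As to the way the changes are spread over the path, the forecast that the path would run in two stages does not hold: along the path the bonds change in one stage.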